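`c1nc(c(cc1)OC[C@@H]1C[N:1](CCCO1)Cc1ccc(Cl)cc1)C.C[CH2:8][Br:4]`

Look at two bonds, N1-C8 and C8-Br4, in this reaction: `c1nc(c(cc1)OC[C@@H]1C[N:1](CCCO1)Cc1ccc(Cl)cc1)C.C[CH2:8][Br:4]>>Cc1ncccc1OC[C@@H]1C[N@@+:1](Cc2ccc(Cl)cc2)([CH2:8]C)CCCO1.[Br-:4]`. N1-C8 forms and C8-Br4 breaks. The change drawn is a halide displacement at carbon by a tertiary amine. You can read the rest off the drawing. The substrate holds a seven-membered ring with one nitrogen and one oxygen in it. N1 is that nitrogen, and in the reactant it carries three carbon neighbours. In the product it carries four, with a formal positive charge, and Br4 stands alone as bromide.

Now, you will hear people speak of "the barrier" of this step. What do they mean? There is one saddle point, yes, but which kind of energy goes with it? And where does the count begin? Let us fix a convention. For this case, barriers count from the separated molecules, in gas-phase electronic energy, unless noted. The origin of geometries and energies is OrbMol v2, a neural network potential. How high is it, then? The saddle point stands at a barrier of 24.5 kcal/mol, in electronic energy, above the separated molecules. The barrier comes from one initial conformer.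

Now leave the bare electronic energy behind. What changes when the vibrations enter the count? The treatment of low modes after Grimme gives each vibration an entropy between that of a harmonic oscillator and that of a free rotor, closer to the rotor the softer the vibration, while zero-point energy and enthalpy stay harmonic. On the scale of free energy (298 K and 1 atm, low modes treated after Grimme), the barrier from the separate molecules is 14.9 kcal/mol higher than in electronic energy. You now read a barrier of 39.4 kcal/mol, in free energy, above the separated molecules.

Next, the zero. Where do you put it when two partners are involved? Counting from the partners' complex instead of the separate molecules puts 7.0 kcal/mol on the electronic barrier. For the same saddle point you then have a barrier of 31.5 kcal/mol, in electronic energy, above the two partners' complex. And with the free energy you have a barrier of 33.9 kcal/mol, in free energy, above the complex of the two partners. The potential aims to copy ωB97M-V/def2-TZVPD.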